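`Cl/[CH:9]=[CH:2]/[CH:4]=[CH2:6].Fc1ccc(C[CH:3]=[O:5])cc1`

In both reactions the carbonyl carbon C3 of the aldehyde carries a methylene, and the varied group sits on that methylene. The group therefore stands on no reacting atom and next to none. The diene is common to both members, with chlorine on its terminus C9 and an unsubstituted methylene end at C6. The 4-fluorophenyl member is drawn as `Cl/[CH:9]=[CH:2]/[CH:4]=[CH2:6].Fc1ccc(C[CH:3]=[O:5])cc1>>Fc1ccc(C[C@@H:3]2[C@@H:9](Cl)[CH:2]=[CH:4][CH2:6][O:5]2)cc1`. The dimethylcarbamoyl member joins the same diene to the aldehyde `CN(C)C(=O)C[CH:3]=[O:5]`. Two bonds form in each member: C9-C3 forms, and C6-O5 forms. C3-O5 drops to a single bond. C9-C2 drops to a single bond. C4-C6 drops to a single bond. C2-C4 rises to a double bond. The drawn product is a six-membered ring containing O5, with chlorine on C9 and the varied methylene on C3.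

The forecaster reasoned that the barrier should depend on how electrophilic C3 is. The forecaster judged the 4-fluorophenyl side to be close to a plain alkyl group in its electronic effect. The amide carbonyl of the other member was thought to pull electron density through the methylene and leave the aldehyde carbon more electron-poor. The forecaster pictured the polar amide near the developing charges of the forming ring and expected some electrostatic stabilization from it. The forecaster expected the dimethylcarbamoyl member to have the lower barrier, and it expected the intervening methylene to limit the size of the gap.

The setting, unless another is named: electronic energy, ωB97M-V/def2-TZVP//B3LYP-D3(BJ)/def2-SVP, the gas phase, with a barrier measured from the separated molecules. For the ordering of the two members, the blind forecast that the dimethylcarbamoyl member would have the lower barrier holds: the barrier in electronic energy above the separated molecules at ωB97M-V/def2-TZVP//B3LYP-D3(BJ)/def2-SVP in the gas phase for the 4-fluorophenyl member, 24.0 kcal/mol, is higher than that for the dimethylcarbamoyl member, 22.5 kcal/mol. The blind forecast of 1.5 kcal/mol for the gap by which the dimethylcarbamoyl member would lie below the other, both barriers taken in electronic energy above the separated molecules at ωB97M-V/def2-TZVP//B3LYP-D3(BJ)/def2-SVP in the gas phase, came out exactly right, which counts as a hit.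

Across the one change of group, the barrier in electronic energy above the separated molecules at ωB97M-V/def2-TZVP//B3LYP-D3(BJ)/def2-SVP in the gas phase of the 4-fluorophenyl member lies 1.5 kcal/mol above that of the dimethylcarbamoyl member.

Each member passes through an exo transition state in which the reacting atoms form a ring of six atoms. The charges are IAO charges and the bond orders are of Wiberg's kind, in the IAO basis, at B3LYP-D3(BJ)/def2-SVP. The methylene of the varied group stands on C3. The bonds to ask about are C9-C3, then C6-O5, and with them the charges on the four atoms that join. For these bonds and atoms, the two members are about the same in the C9-C3 distance, the C6-O5 distance, the charge on C9, the charge on C6, the charge on C3 and the charge on O5, all at the transition state. On the position along the path, the transition state is central in both members.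

The step ends in the two ring products, and the reaction energy in electronic energy between the separate, relaxed molecules of the two sides at ωB97M-V/def2-TZVP//B3LYP-D3(BJ)/def2-SVP in the gas phase for the dimethylcarbamoyl member, -29.0 kcal/mol, is higher than that for the 4-fluorophenyl member, -30.2 kcal/mol. A second pair of barriers closes the account: the barrier in electronic energy above the separated molecules at B3LYP-D3(BJ)/def2-SVP in the gas phase for the dimethylcarbamoyl member, 15.5 kcal/mol, is lower than that for the 4-fluorophenyl member, 16.9 kcal/mol.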